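Difluoromethyl member: `Br/[CH:6]=[CH:1]/[CH:2]=[CH2:8].FC(F)[CH:7]=[O:4]>>FC(F)[C@H:7]1[C@H:6](Br)[CH:1]=[CH:2][CH2:8][O:4]1`

Acetoxymethyl member: `Br/[CH:6]=[CH:1]/[CH:2]=[CH2:8].CC(=O)OC[CH:7]=[O:4]>>CC(=O)OC[C@@H:7]1[C@@H:6](Br)[CH:1]=[CH:2][CH2:8][O:4]1`

The two reactions shown share their class: either one, taken from left to right as drawn, is a hetero-Diels-Alder reaction of a diene with a heterodienophile.

The single change: the group on C7 is difluoromethyl in the difluoromethyl member and acetoxymethyl in the acetoxymethyl member. Left-hand side, both members: two molecules. One is the bromodiene, a four-carbon chain running C6, C1, C2, C8, with bromine on C6 and double bonds at C6-C1 and C2-C8. The other is the member's aldehyde, with its carbon-oxygen double bond at C7-O4. Right-hand side: one molecule, a ring of six atoms, going round O4, C7, C6, C1, C2, C8. New on the right: C6-C7 and C8-O4, the two bonds that form and close the ring. C6-C1, C2-C8 and C7-O4 each drop to a single bond, and C1-C2 rises to a double bond. Where the changed group sits: on the left-hand side directly on C7, the carbonyl carbon; on the right-hand side directly on C7, now a ring carbon bonded to C6 and O4. Either way it is on an atom whose bonds change. In the difluoromethyl member, the carbon attached to C7 bears the two fluorines. In the acetoxymethyl member, the attached carbon is a methylene, and the ester group lies further off, through that methylene's oxygen.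

Both reaction energies are defined alike: the difference between the separate, relaxed molecules of the two sides, with the left-hand side subtracted; what is compared throughout is the electronic reaction energy in the gas phase; reaction energies are ranked with their signs, the more negative being the lower, and not ranked at 1.0 kcal/mol or less apart; the same structures, those optimised at B3LYP-D3(BJ)/def2-SVP, are used at both levels.

For the reaction energy at B3LYP/def2-SVP the calculation returns -25.8 kcal/mol for the difluoromethyl member and -20.4 kcal/mol for the acetoxymethyl member; the difference comes to 5.4 kcal/mol, and the lower value belongs to the difluoromethyl member.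

At B3LYP-D3(BJ)/def2-SVP, -33.3 kcal/mol is computed as the reaction energy of the difluoromethyl member, -29.3 kcal/mol as that of the acetoxymethyl member; the difference comes to 4.0 kcal/mol, and the lower value belongs to the difluoromethyl member.

The acetoxymethyl member's reaction energy less the difluoromethyl member's equals the energy of an exchange on paper, in which the acetoxymethyl member's reaction runs forwards and the difluoromethyl member's backwards.

The difluoromethyl member's reaction energy shifts by -7.5 kcal/mol between B3LYP/def2-SVP and B3LYP-D3(BJ)/def2-SVP; the acetoxymethyl member's shifts by -8.9 kcal/mol; the difference between the two changes by 1.4 kcal/mol, from +5.4 kcal/mol to +4.0 kcal/mol.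

In this class, where 1,499 pairs of 1,358 reactions are counted, this change of level shifts a reaction energy by 6.8 kcal/mol and the difference within a pair by 0.4 kcal/mol, median sizes; in eight pairs out of ten the difference changes by at most 1.3 kcal/mol; for the 1,148 pairs that can be ranked at B3LYP/def2-SVP, the ranking at B3LYP-D3(BJ)/def2-SVP is the same in 1,013, reversed in 6 and too close to call in 129; this pair is one of the pairs counted for the class.

For a pair of the class that was not counted, the difference at B3LYP-D3(BJ)/def2-SVP can be put equal to the one at B3LYP/def2-SVP, a rule that is off by 1.3 kcal/mol or less eight times out of ten; in 1,013 of the 1,148 ranked pairs the lower member stays the same; one reaction energy alone shifts by 6.8 kcal/mol in the median, at least double the 0.4 kcal/mol of a difference; agreement between the two settings is counted; the accuracy of either level is a separate matter.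

This pair's own difference changes by 1.4 kcal/mol between the two settings, outside the rule's 1.3 kcal/mol; the difluoromethyl member stays the lower member, at B3LYP/def2-SVP and at B3LYP-D3(BJ)/def2-SVP.

How often such an estimate holds was counted on some computed cases of the class; for further cases it may hold less often.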